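Look at the two sides of the step: `CO[C:6](=[CH2:3])[CH2:5][CH2:9][C:4](c1ccccc1)=[CH2:8]>>CO[C:6]([CH2:3][CH2:8][C:4](c1ccccc1)=[CH2:9])=[CH2:5]`. The forecaster reasoned at once that both sides hold one compound with its labels permuted. As drawn, from left to right, this step is a Cope rearrangement.

What can be read off the drawing? On the left, C6 bears the methoxy group and a double bond to C3, and C4 bears the phenyl group and a double bond to C8, while C5 and C9 are joined by a single bond. In the step C3-C8 forms and C5-C9 breaks. C6-C5 rises to a double bond and C9-C4 rises to a double bond, while C3-C6 drops to a single bond and C4-C8 drops to a single bond. The reacting atoms form a ring of six atoms, in the shape of a boat.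

What has to be known beyond that? Where does the transition state lie, how long are the two partial bonds, and how high is the barrier? The forecaster reasoned that one compound on both sides should put the transition state midway along the path. It reasoned that the two partial bonds should then be close in length. The forecaster argued that the methoxy group on C6 and the phenyl group on C4 should stabilise radical character on those central carbons. Such stabilisation would pull the ring of reacting atoms tighter, and that tightening would contract both partial bonds. The forecaster expected the same two groups to lower the barrier. The forecaster thought that the boat should push the barrier back up through eclipsing of the two allyl halves and through an unfavourable contact between C4 and C6.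

Now the calculation, one question at a time. How long is the new bond at the saddle point? The optimised structure has C3-C8 at 2.07 Å at the transition state. The forecast of 1.90 Å for C3-C8 came out 0.17 Å too short. For scale, the finished bond stands as C3-C8 at 1.55 Å at the product end of the path.

And the bond that goes? Its starting point is C5-C9 at 1.55 Å at the reactant end of the path, and the saddle point has C5-C9 at 2.13 Å at the transition state. The forecast of 1.91 Å for C5-C9 came out 0.22 Å too short. C5-C9 at the transition state, 2.13 Å, is longer than C3-C8, 2.07 Å.

Lengths alone leave open how far each bond has come, and for that a measure must be fixed: bond orders are Wiberg bond orders in the IAO basis and charges are IAO charges, at B3LYP-D3(BJ)/def2-SVP. The two bonds in question carry C3-C8 with a bond order of 0.51 at the transition state and C5-C9 with a bond order of 0.46. C3-C8 has made 52% of its change in bond order, and C5-C9 has made 54% of its change in bond order. On average the two forming and breaking bonds stand at 53% of their change in bond order. As to where the saddle point lies, the blind forecast that the transition state would be central holds: this is a central transition state. C5-C9 and C3-C8 are about equally far along at the transition state, and the calculation assigns a synchronicity of 0.98 at the transition state. The path has a single stage.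

What of the bonds that only change their order? Around C6 the calculation has C6-C5 with a bond order of 1.38 at the transition state beside C3-C6 with a bond order of 1.34. Around C4 the corresponding pair is C9-C4 with a bond order of 1.41 beside C4-C8 with a bond order of 1.35.

Do the atoms change their charges on the way? The two carbons of the new bond begin as C3 with a charge of -0.42 e at the reactant end of the path and C8 with a charge of -0.31 e, and then appear as C3 with a charge of -0.32 e at the transition state and C8 with a charge of -0.25 e. The two carbons of the old bond begin as C5 with a charge of -0.24 e at the reactant end of the path and C9 with a charge of -0.23 e, and then appear as C5 with a charge of -0.30 e at the transition state and C9 with a charge of -0.25 e.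

That leaves the energy, and a number means nothing until its terms are fixed: energies are given in electronic energy at B3LYP-D3(BJ)/def2-TZVP//B3LYP-D3(BJ)/def2-SVP in the gas phase, unless something else is named, and a barrier is counted from the minimum at the reactant end of the path. What separates the two ends of the path? Here the calculation has a reaction energy in electronic energy between the minima at the two ends of the path at B3LYP-D3(BJ)/def2-TZVP//B3LYP-D3(BJ)/def2-SVP in the gas phase that comes to 5.0 kcal/mol.

Does the surrounding medium matter to the climb? Going from the gas phase to the SMD (solvation model based on density) continuum model of toluene at B3LYP-D3(BJ)/def2-SVP, in electronic energy, moves the barrier, counted from the reactant at its lowest located minimum, by 0.2 kcal/mol, which counts as about the same. Going from the gas phase to the SMD (solvation model based on density) continuum model of acetonitrile at B3LYP-D3(BJ)/def2-SVP, in electronic energy, moves the barrier, counted from the reactant at its lowest located minimum, by 0.6 kcal/mol, which counts as about the same.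

How high, then, is the barrier, and how much does it depend on the method? With the saddle point and the minima on both sides kept as optimised at B3LYP-D3(BJ)/def2-SVP, the barrier in electronic energy above the minimum at the reactant end of the path in the gas phase comes to 38.5 kcal/mol at B3LYP-D3(BJ)/def2-SVP, 37.9 kcal/mol at B3LYP-D3(BJ)/6-31G(d), 42.5 kcal/mol at M06-2X/6-31G(d), 40.1 kcal/mol at PBE0-D3(BJ)/def2-SVP and 38.6 kcal/mol at B3LYP-D3(BJ)/def2-TZVP. The blind forecast of 34.0 kcal/mol for the barrier in electronic energy above the minimum at the reactant end of the path at B3LYP-D3(BJ)/def2-TZVP//B3LYP-D3(BJ)/def2-SVP in the gas phase came out 4.6 kcal/mol too low.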